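The reactant end of the path holds two separate molecules, the nitrile sulfide `[CH:8]#[N+:5][S-:3]` and the alkene `c1coc([C:9]2=[CH:4]CCCC2)n1`, and no bond among the reacting atoms has started to change. The step as drawn is `[CH:8]#[N+:5][S-:3].c1coc([C:9]2=[CH:4]CCCC2)n1>>c1coc([C@@:9]23CCCC[C@@H:4]2[CH:8]=[N:5][S:3]3)n1`. As drawn, from left to right, this step is a 1,3-dipolar cycloaddition of a nitrile sulfide to an alkene.

In the nitrile sulfide the chain runs C8, N5, S3. C8 carries one hydrogen and is triply bonded to N5. N5 bears the formal positive charge, and S3, bonded to N5 alone, bears the formal negative charge. The alkene has its double bond inside a six-membered carbon ring. That bond joins C9 and C4. C9 carries the oxazole ring as a substituent, and C4 carries one hydrogen.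

Two bonds form, C8-C4 and S3-C9, and they close a new ring through C8, N5, S3, C9 and C4. C4-C9 drops to a single bond. C8-N5 is drawn triple in the nitrile sulfide and double in the new ring, where N5 is bonded to S3 and C8 keeps its hydrogen. C9 ends up bonded to S3, to C4, to the oxazole ring and to a ring methylene. Both C9 and C4 are drawn as stereocentres, and the new ring is fused to the carbocycle along C4-C9.

Now the path itself. Barriers are counted from the complex of the two partners; unless something else is named they are given in electronic energy, in the gas phase, at B3LYP-D3(BJ)/def2-SVP. By bond order is meant the Wiberg bond order in the IAO basis. Take the atom pairs that must join, C8 with C4 and S3 with C9: in the calculation, at 3% of the stretch of the path in which the bonds change the electronic energy at B3LYP-D3(BJ)/def2-SVP in the gas phase is 12.1 kcal/mol above the complex of the two partners, with C8-C4 at 2.48 Å (bond order 0.08), S3-C9 at 3.11 Å (0.05).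

Where does the transition state lie? The transition state lies at 23% of the stretch of the path in which the bonds change. Judged by how far the bond changes have come, the transition state is early.

How high is it? The calculation gives a 16.3 kcal/mol barrier in electronic energy above the complex of the two partners at B3LYP-D3(BJ)/def2-SVP in the gas phase. Beside it stands a 19.6 kcal/mol barrier in electronic energy above the complex of the two partners at ωB97M-V/def2-TZVP//B3LYP-D3(BJ)/def2-SVP in the gas phase.

Do the two new bonds change together or one after the other? Along the path C8-C4 changes before S3-C9. On the computed path, C8-C4 is half changed at 30% of the stretch of the path in which the bonds change, and S3-C9 is half changed at 53% of that stretch.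

Which of the two new bonds has come further at the transition state? C8-C4 is further along than S3-C9 at the transition state.

Look once more at C8-C4 and S3-C9: in the optimised path, at 26% of the stretch of the path in which the bonds change the electronic energy at B3LYP-D3(BJ)/def2-SVP in the gas phase is 16.2 kcal/mol above the complex of the two partners, with C8-C4 at 2.07 Å (bond order 0.41), S3-C9 at 2.96 Å (0.20).

The point at 26% of that stretch is not the path's end: its energy stands 45.2 kcal/mol above the minimum at the product end of the path. The calculation finds a reaction energy in electronic energy between the minima at the two ends of the path at B3LYP-D3(BJ)/def2-SVP in the gas phase that comes to -29.0 kcal/mol. This step's reaction energy is better taken from ωB97M-V/def2-TZVP, which on the same geometries gives -39.7 kcal/mol.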